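Let us start with what sits on the atoms that matter in `C/[CH:6]=[N+:3](/C)[O-:8].CC(C)[C:2]#[C:4]C>>CC(C)[C:2]1=[C:4](C)[C@H:6](C)[N:3](C)[O:8]1`. On the left, C6 carries a methyl group and a hydrogen, and it is doubly bonded to N3. N3 bears a second methyl group and the formal positive charge, and O8 on N3 has the formal negative charge. In the other partner, C2 bears the isopropyl group and C4 a methyl group, and a triple bond joins the two. On the right we see a ring of five atoms: O8, N3, C6, C4 and C2. Two new bonds are drawn: C6-C4 forms and O8-C2 forms. C6-N3 drops to a single bond, and C4-C2 is drawn triple on the left and double on the right.

As drawn, from left to right, this step is a 1,3-dipolar cycloaddition of a nitrone to an alkyne.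

What height should we look for from these drawings alone? The forecaster reasoned that an alkyne carrying only alkyl groups would have no strong donor-acceptor pairing with the dipole. It expected a barrier above that of an electron-poor partner. The forecaster expected the isopropyl group on C2 and the methyl groups of the nitrone to add to that. For the whole step, the forecaster reasoned that two new sigma bonds would replace one pi bond from each partner. It expected the product side to lie below the reactants, with a relatively weak second alkyne pi bond spent. The forecaster expected the lost nitrone conjugation and the neighbouring methyl and isopropyl groups to trim that release somewhat.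

One convention goes on the board before any energy: unless something else is named, barriers are counted from the separated molecules and given in electronic energy, in the gas phase, at ωB97M-V/def2-TZVP//B3LYP-D3(BJ)/def2-SVP. How high is the saddle point, then? The calculation arrives at a barrier that comes to 16.2 kcal/mol above the separated molecules, in electronic energy at ωB97M-V/def2-TZVP//B3LYP-D3(BJ)/def2-SVP in the gas phase. The blind forecast of 23.0 kcal/mol for the barrier in electronic energy above the separated molecules at ωB97M-V/def2-TZVP//B3LYP-D3(BJ)/def2-SVP in the gas phase lies 6.8 kcal/mol over the calculated value.

Now the starting point of the count. Here the calculation has a barrier that comes to 22.2 kcal/mol above the complex of the two partners, in electronic energy at ωB97M-V/def2-TZVP//B3LYP-D3(BJ)/def2-SVP in the gas phase. Counted from the complex of the two partners the barrier in electronic energy at B3LYP-D3(BJ)/def2-SVP in the gas phase is 8.2 kcal/mol higher than counted from the separated molecules. One caution: in a basis of this size each partner borrows the other's basis functions once the two are close, which lowers the complex and the transition state by a few kcal/mol against the separated molecules (basis-set superposition).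

Next we hold the structures still and change only the method. Level after level on the same structures (the saddle point and the minima on both sides, from B3LYP-D3(BJ)/def2-SVP), the barrier in electronic energy above the separated molecules in the gas phase reads 11.0 kcal/mol at B3LYP-D3(BJ)/def2-SVP, 19.2 kcal/mol at B3LYP/6-31G(d), 18.0 kcal/mol at M06-2X/def2-TZVP, 13.9 kcal/mol at ωB97X-D/def2-SVP and 16.2 kcal/mol at ωB97M-V/def2-TZVP. The geometry's own level serves as our reference for the shifts. Set against B3LYP-D3(BJ)/def2-SVP, B3LYP/6-31G(d)//B3LYP-D3(BJ)/def2-SVP raises the barrier, counted from the separated molecules, by 8.2 kcal/mol; both barriers are in electronic energy in the gas phase. In the same comparison, set against B3LYP-D3(BJ)/def2-SVP, M06-2X/def2-TZVP//B3LYP-D3(BJ)/def2-SVP raises the barrier, counted from the separated molecules, by 7.0 kcal/mol; both barriers are in electronic energy in the gas phase. Third on the board, set against B3LYP-D3(BJ)/def2-SVP, ωB97X-D/def2-SVP//B3LYP-D3(BJ)/def2-SVP raises the barrier, counted from the separated molecules, by 2.9 kcal/mol; both barriers are in electronic energy in the gas phase.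

That leaves the place where the step leads, the ring on the right of the board. The step has a -48.0 kcal/mol reaction energy between the separate, relaxed molecules of the two sides, in electronic energy at ωB97M-V/def2-TZVP//B3LYP-D3(BJ)/def2-SVP in the gas phase. The blind forecast of -42.0 kcal/mol for the reaction energy in electronic energy between the separate, relaxed molecules of the two sides at ωB97M-V/def2-TZVP//B3LYP-D3(BJ)/def2-SVP in the gas phase lies 6.0 kcal/mol over the calculated value. The path has a -39.6 kcal/mol reaction energy between the minima at the two ends of the path, in electronic energy at ωB97M-V/def2-TZVP//B3LYP-D3(BJ)/def2-SVP in the gas phase. It also has a -36.6 kcal/mol reaction energy between the minima at the two ends of the path, in electronic energy at B3LYP-D3(BJ)/def2-SVP in the gas phase.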